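What can be read off before anything is computed? Start with the chloro member as drawn: `Cl[C:5]([CH:3]=[CH2:9])=[CH2:8].N#C[C:1](C#N)=[CH2:7]>>N#C[C:1]1(C#N)[CH2:9][CH:3]=[C:5](Cl)[CH2:8][CH2:7]1`. The methyl member differs in one group: `C[C:5]([CH:3]=[CH2:9])=[CH2:8].N#C[C:1](C#N)=[CH2:7]>>C[C:5]1=[CH:3][CH2:9][C:1](C#N)(C#N)[CH2:7][CH2:8]1`. C1 carries two cyano groups, and C7 is a methylene end double-bonded to C1. C8 and C9 are the two ends of the diene. The new bonds are C9-C1 and C8-C7, and the product holds a six-membered ring. C3-C5 rises to a double bond, while C9-C3, C5-C8 and C1-C7 each drops to a single bond. The group that changes stands on C5. C5 takes part in neither new bond, but it is joined directly to C8, one end of the new bond C8-C7. The group therefore sits next to a reacting atom, and on no reacting end itself.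

Is a swap at that position enough to show up in the barrier? The forecaster reasoned that electron density flowing from the diene into the dicyano partner would govern the barrier. A methyl group should push density into the diene and make it the better donor. A chloro group should withdraw more than its lone pairs give back. The forecaster expected the methyl member to have the lower barrier. The forecaster reasoned that the internal position of the group and the lone-pair donation of the chloro group should keep the gap in check.

The setting, unless another is named: electronic energy, ωB97M-V/def2-TZVP//B3LYP-D3(BJ)/def2-SVP, the gas phase, with a barrier measured from the separated molecules. The blind forecast that the methyl member would have the lower barrier holds: the barrier in electronic energy above the separated molecules at ωB97M-V/def2-TZVP//B3LYP-D3(BJ)/def2-SVP in the gas phase for the chloro member, 13.8 kcal/mol, is higher than that for the methyl member, 12.7 kcal/mol. On the size of the gap, the blind forecast of 2.0 kcal/mol for the gap by which the methyl member would lie below the other, both barriers taken in electronic energy above the separated molecules at ωB97M-V/def2-TZVP//B3LYP-D3(BJ)/def2-SVP in the gas phase, came out 0.9 kcal/mol too large, which counts as a hit. Stated from the chloro side, the barrier in electronic energy above the separated molecules at ωB97M-V/def2-TZVP//B3LYP-D3(BJ)/def2-SVP in the gas phase of the chloro member lies 1.1 kcal/mol above that of the methyl member.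

A pair of energies says nothing yet about the structures behind them. What has to be known next is how each bond stands at the saddle point, and that needs a scale. Bond orders are Wiberg bond orders in the IAO basis, at B3LYP-D3(BJ)/def2-SVP.

The first place to look is C8, the atom beside the group. The methyl member shows C9-C1 at 2.75 Å and C8-C7 at 1.99 Å at the transition state of the methyl member, and the chloro member shows C9-C1 at 2.80 Å and C8-C7 at 1.99 Å at the transition state of the chloro member. Which bond has come further in each? C8-C7 is further along than C9-C1 at the transition state of the methyl member, and at the transition state of the chloro member, C8-C7 is further along than C9-C1.

Does the other forming bond register the swap? C9-C1 at the transition state of the methyl member, 2.75 Å, is shorter than that bond at the transition state of the chloro member, 2.80 Å. And the remaining measures of the saddle point? The two members are about the same in the C8-C7 distance, the mean share of their change in bond order that the two forming bonds have made and the synchronicity, all at the transition state. How far along the path does it lie? The transition state is early in both members.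

Where does the step end? The reaction energy in electronic energy between the separate, relaxed molecules of the two sides at ωB97M-V/def2-TZVP//B3LYP-D3(BJ)/def2-SVP in the gas phase for the methyl member, -48.8 kcal/mol, and that for the chloro member, -48.0 kcal/mol, are about the same.

One check remains: the barriers from the geometry calculation alone. The barrier in electronic energy above the separated molecules at B3LYP-D3(BJ)/def2-SVP in the gas phase for the methyl member, 5.7 kcal/mol, and that for the chloro member, 6.5 kcal/mol, are about the same.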